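Start with what you can read off the drawing: `COC(=O)[N-:8][N+:5](C)=[CH2:2].C/[CH:7]=[CH:3]/C=O>>COC(=O)[N:8]1[N:5](C)[CH2:2][C@H:3](C=O)[C@H:7]1C`. On the alkene, C3 carries a formyl group and C7 a methyl group. On the dipole `[CH2:2]=[N+:5](C)[N-:8]C(=O)OC`, C2 is a methylene end, N5 in the middle carries a methyl group and N8 carries the methoxycarbonyl group. Now replace that formyl group with a methyl group, and the alkene becomes `C/[CH:3]=[CH:7]/C`. What have you touched? The change sits directly on C3, an atom that gains a bond. C2-C3 forms at that carbon, and N8-C7 forms at its neighbour C7.

What would you expect from the structures alone? The forecaster reasoned that the occupied orbital of the dipole would interact with the empty orbital of the alkene. It reasoned that the aldehyde group should lower that empty orbital and should stabilise negative charge developing at C3. The forecaster expected the two methyl groups of the other alkene to offer no such charge stabilisation. It concluded that the formyl member would have the lower barrier, and it guessed a definite figure for the gap.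

Read every figure from here on with one convention: unless the sentence names something else, read every energy as electronic energy at ωB97M-V/def2-TZVP on geometries from B3LYP-D3(BJ)/def2-SVP in the gas phase and every barrier as measured from the separated molecules. Where a member can go endo or exo, its exo transition state is the one taken; the endo paths are not compared here. On the direction of the effect, the blind forecast that the formyl member would have the lower barrier holds: the barrier in electronic energy above the separated molecules at ωB97M-V/def2-TZVP//B3LYP-D3(BJ)/def2-SVP in the gas phase for the formyl member, 2.9 kcal/mol, is lower than that for the methyl member, 8.5 kcal/mol. Set side by side, the barrier in electronic energy above the separated molecules at ωB97M-V/def2-TZVP//B3LYP-D3(BJ)/def2-SVP in the gas phase of the formyl member lies 5.6 kcal/mol below that of the methyl member. As for the size of that difference, the blind forecast of 6.0 kcal/mol for the gap by which the formyl member would lie below the other, both barriers taken in electronic energy above the separated molecules at ωB97M-V/def2-TZVP//B3LYP-D3(BJ)/def2-SVP in the gas phase, came out 0.4 kcal/mol too large, which counts as a hit.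

Now go to the transition states and take them bond by bond. You need the terms in hand: the bond orders are of Wiberg's kind, in the IAO basis and the charges are IAO charges, at B3LYP-D3(BJ)/def2-SVP. In the calculation, the transition state is early in both members. The changed group stands on C3. The bond to ask about to begin with is C2-C3. How far has it come? C2-C3 has made 29% of its change in bond order at the transition state of the formyl member, and C2-C3 has made 34% of its change in bond order at the transition state of the methyl member. And N8-C7, at the other end of the alkene? The share of its change in bond order that N8-C7 has made at the transition state of the formyl member, 36%, is larger than that at the transition state of the methyl member, 27%.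

Then the charges, atom by atom around the reacting centres. What sits on C3? The charge on C3 at the transition state of the methyl member, -0.17 e, is more positive than that at the transition state of the formyl member, -0.25 e. The neighbouring alkene carbon and the nitrogen bonding to it come next: the charge on C7 at the transition state of the methyl member, -0.06 e, is more negative than that at the transition state of the formyl member, -0.03 e, and the charge on N8 at the transition state of the formyl member, -0.30 e, is more positive than that at the transition state of the methyl member, -0.33 e. The methylene end of the dipole carries -0.13 e on C2 at the transition state of the formyl member beside -0.15 e on C2 at the transition state of the methyl member.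

Where does the step end in the calculation? The reaction energy in electronic energy between the separate, relaxed molecules of the two sides at ωB97M-V/def2-TZVP//B3LYP-D3(BJ)/def2-SVP in the gas phase for the methyl member, -52.2 kcal/mol, is lower than that for the formyl member, -48.5 kcal/mol. How do the two barriers stand on the geometry's own footing? The barrier in electronic energy above the separated molecules at B3LYP-D3(BJ)/def2-SVP in the gas phase for the methyl member, 2.7 kcal/mol, is higher than that for the formyl member, -2.4 kcal/mol.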